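Which bonds change in `N#C/[CH:6]=[CH:3]\[CH2:5][N:7]=[N+:2]=[N-:9]>>N#C[C@H:6]([CH:3]=[CH2:5])[N:9]=[N+:2]=[N-:7]`, and how high is the barrier of this step? N9-C6 has to form and N7-C5 has to break. As drawn, from left to right, this step is a [3,3]-sigmatropic shift of an allylic azide (Winstein rearrangement). In the reactant, C5 is a methylene carbon bearing the azide group through N7; along the chain N7, N2, N9, the central N2 has the formal positive charge and the terminal N9 the formal negative charge. C5 is joined to C3, and C3 is double-bonded to C6, which bears a hydrogen and the cyano group; the cyano group and C5 stand cis across that double bond. In the product, C6 is a stereocentre bearing the azide group through N9, C5-C3 rises to a double bond, C3-C6 drops to a single bond, and the terminal N7 has the formal negative charge. The geometries come from B3LYP-D3(BJ)/def2-SVP; the barriers, electronic energies in the gas phase, count from the reactant at its lowest located minimum. From B3LYP-D3(BJ)/def2-SVP to B3LYP-D3(BJ)/def2-TZVP this step's barrier goes from 29.4 kcal/mol to 27.5 kcal/mol: by -1.9 kcal/mol. Eight of ten of the 71 steps of its class computed alike show a move between -2.6 kcal/mol and -1.6 kcal/mol, with a median of -2.2 kcal/mol: this step lies inside that span. Take the barrier at B3LYP-D3(BJ)/def2-SVP of a next step computed alike and add the median of its class; the barrier at B3LYP-D3(BJ)/def2-TZVP should lie within 0.6 kcal/mol of that: it held in eight of ten or more of these steps. For this step the sum of 29.4 kcal/mol and the median is 27.2 kcal/mol; the barrier at B3LYP-D3(BJ)/def2-TZVP is 27.5 kcal/mol, 0.3 kcal/mol away, within the allowance; without the median the distance is 1.9 kcal/mol. The 71 steps counted include this step.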